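How high is the barrier of the step `COC(=O)[N:9]=[N+:3]=[N-:7].O=[N+]([O-])[CH:6]=[CH2:4]>>COC(=O)[N:9]1[N:3]=[N:7][C@H:6]([N+](=O)[O-])[CH2:4]1`, and how does that number depend on its starting point and on the level of theory?

In the azide, N9 carries the ester group and stands at one end of the chain N9, N3, N7, while N7 stands free at the other end. In the alkene, C6 carries the nitro group and C4 is the methylene end. The drawing joins the ends of these two chains: N9-C4 is a new bond and N7-C6 is a new bond. C4-C6 and N3-N9 each drop to a single bond. The product is a five-membered ring with the ester group on one of its nitrogens and the nitro group on one of its carbons. As drawn, from left to right, this step is a 1,3-dipolar cycloaddition of an azide to an alkene.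

From these structures one would expect the nitro group to make the alkene a very strong acceptor. The forecaster thought that the ester group on N9 should weaken the azide somewhat as a donor. The forecaster expected the main interaction to run from the occupied orbital of the azide into the empty orbital of the alkene. It reasoned that this match should bring the barrier down against that of a plain alkene. For the whole step the forecaster reasoned that one carbon-carbon pi bond and one nitrogen-nitrogen pi bond should give way to two new sigma bonds. It expected energy to be released, and it thought that lost conjugation in both molecules should reduce that release.

A number needs a convention first: unless something else is named, an energy here is an electronic energy at ωB97M-V/def2-TZVP on geometries from B3LYP-D3(BJ)/def2-SVP in the gas phase and a barrier is counted from the separated molecules. The calculation arrives at a barrier that comes to 18.2 kcal/mol above the separated molecules, in electronic energy at ωB97M-V/def2-TZVP//B3LYP-D3(BJ)/def2-SVP in the gas phase. As to the height of that climb, the blind forecast of 17.0 kcal/mol for the barrier in electronic energy above the separated molecules at ωB97M-V/def2-TZVP//B3LYP-D3(BJ)/def2-SVP in the gas phase came out 1.2 kcal/mol too low, which counts as a hit.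

The reactant end of the path is a complex of the two molecules, and that minimum is a starting point of its own. From there the calculation reaches a barrier that comes to 22.7 kcal/mol above the complex of the two partners, in electronic energy at ωB97M-V/def2-TZVP//B3LYP-D3(BJ)/def2-SVP in the gas phase. For the distance between the two zeros, counted from the complex of the two partners the barrier in electronic energy at B3LYP-D3(BJ)/def2-SVP in the gas phase is 6.8 kcal/mol higher than counted from the separated molecules. One caution: in a basis of this size each partner borrows the other's basis functions once the two are close, which lowers the complex and the transition state by a few kcal/mol against the separated molecules (basis-set superposition).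

Next comes the level of theory. Keeping the structures of the saddle point and of the minima on both sides as B3LYP-D3(BJ)/def2-SVP gave them, the barrier in electronic energy above the separated molecules in the gas phase is 11.7 kcal/mol at B3LYP-D3(BJ)/def2-SVP, 16.8 kcal/mol at M06-2X/6-311+G(d,p), 14.9 kcal/mol at PBE0-D3(BJ)/def2-TZVP and 18.2 kcal/mol at ωB97M-V/def2-TZVP. Taken one at a time, going from B3LYP-D3(BJ)/def2-SVP to M06-2X/6-311+G(d,p)//B3LYP-D3(BJ)/def2-SVP, in electronic energy in the gas phase, raises the barrier, counted from the separated molecules, by 5.1 kcal/mol. In the same way, going from B3LYP-D3(BJ)/def2-SVP to PBE0-D3(BJ)/def2-TZVP//B3LYP-D3(BJ)/def2-SVP, in electronic energy in the gas phase, raises the barrier, counted from the separated molecules, by 3.2 kcal/mol.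

That leaves the place where the step leads. The path closes with a reaction energy that comes to -22.5 kcal/mol between the minima at the two ends of the path, in electronic energy at ωB97M-V/def2-TZVP//B3LYP-D3(BJ)/def2-SVP in the gas phase. The same path shows a reaction energy that comes to -18.9 kcal/mol between the minima at the two ends of the path, in electronic energy at B3LYP-D3(BJ)/def2-SVP in the gas phase. The step carries a reaction energy that comes to -28.4 kcal/mol between the separate, relaxed molecules of the two sides, in electronic energy at ωB97M-V/def2-TZVP//B3LYP-D3(BJ)/def2-SVP in the gas phase. The blind forecast of -26.0 kcal/mol for the reaction energy in electronic energy between the separate, relaxed molecules of the two sides at ωB97M-V/def2-TZVP//B3LYP-D3(BJ)/def2-SVP in the gas phase came out 2.4 kcal/mol too high.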